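Start with what the forecaster could see and what was hidden from it. It had the two drawn molecules, the product, the list of bonds that change, and the method; it had no energy, no distance, no bond order. You are in the same position for the next few minutes. Partner A is `CC(=O)[C:9]#[N+:4][O-:8]`, which bears N4, O8 and C9, and partner B is `[CH:2]#[C:7]c1cccs1`, which bears C2 and C7. In the drawing, C9 carries an acetyl group and is tied to N4, which is tied to O8. C7 carries the thiophene ring, and C2 is the end of the alkyne that bears only a hydrogen. The product is a ring of five atoms, drawn as `CC(=O)[c:9]1[cH:2][c:7](-c2cccs2)[o:8][n:4]1`. Which bonds are new? C9-C2 forms and O8-C7 forms.

How did the reasoning go from there? The forecaster reasoned that the acetyl group would pull the empty orbital of the nitrile oxide down. It thought that the thienyl ring would push the filled orbital of the alkyne up, and that this pairing should bring the barrier below that of an unsubstituted pair. The forecaster expected C2 to be the more nucleophilic and more open end of the alkyne, so the carbon-carbon bond should be further on at the saddle point. The carbon-oxygen contact was expected to stay the longer of the two distances. The forecaster argued that the making of a new heteroaromatic ring should release a great deal of energy, so the transition state should be early with both new bonds still stretched.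

Now turn to the optimised saddle point, where the reacting atoms form a ring of five atoms. What is the carbon-carbon distance there? The structure has C9-C2 at 2.09 Å at the transition state. On that distance, the forecast of 2.20 Å for C9-C2 is 0.11 Å longer than the calculated value and counts as a hit. And the other contact? You find O8-C7 at 3.24 Å. The forecast of 2.55 Å for O8-C7 is 0.69 Å shorter than the calculated value. For scale, the finished ring has C9-C2 at 1.42 Å at the product end of the path and O8-C7 at 1.36 Å.

How far have the bonds themselves come? A word on definitions before that: charges are IAO charges and bond orders are Wiberg bond orders in the IAO basis, at B3LYP-D3(BJ)/def2-SVP. By this count C9-C2 has made 24% of its change in bond order at the transition state, and O8-C7 has made 8% of its change in bond order. The vibration that carries the system over the top appears as a single imaginary frequency of 387i cm-1, and within it C9-C2 makes up 90% of the stretching of the two forming bonds in the imaginary mode. Averaged over both contacts, the two forming bonds have made 16% of their change in bond order on average at the transition state. As to where the saddle point lies on the path, the blind forecast that the transition state would be early holds: this is an early transition state.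

That leaves the energies, and you need the convention for them: energies are given in electronic energy at PBE0-D3(BJ)/def2-TZVP//B3LYP-D3(BJ)/def2-SVP in the gas phase, unless something else is named, and a barrier is counted from the separated molecules. What does the whole step release? The calculation returns a -88.8 kcal/mol reaction energy in electronic energy between the separate, relaxed molecules of the two sides at PBE0-D3(BJ)/def2-TZVP//B3LYP-D3(BJ)/def2-SVP in the gas phase. Where does the climb come from? Split into its parts at the level of the geometry, the 10.2 kcal/mol of electronic energy to distort partner A, the 3.2 kcal/mol of electronic energy to distort partner B and the electronic interaction energy of -9.6 kcal/mol between them add up to the barrier of 3.8 kcal/mol in electronic energy above the separated molecules at B3LYP-D3(BJ)/def2-SVP in the gas phase. With the refined energies the climb comes out as a 5.7 kcal/mol barrier in electronic energy above the separated molecules at PBE0-D3(BJ)/def2-TZVP//B3LYP-D3(BJ)/def2-SVP in the gas phase. Set against this number, the blind forecast of 12.5 kcal/mol for the barrier in electronic energy above the separated molecules at PBE0-D3(BJ)/def2-TZVP//B3LYP-D3(BJ)/def2-SVP in the gas phase lies 6.8 kcal/mol over the calculated value.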